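Reading `CCC[C:4]#[N+:2][N-:8]/[C:1](C1CC1)=[N:6]/C>>CCC[c:4]1[n:2][n:8][c:1](C2CC2)[n:6]1C`: a propyl group sits on C4, a cyclopropyl group on C1 and a methyl group on N6. C4 is the carbon of the triple bond to N2, and N6 is double-bonded to C1.

The step drawn here, read from left to right, is a ring closure of an N-imidoyl nitrile imine to a 4H-1,2,4-triazole.

The one new bond as drawn is C4-N6, and nothing is drawn as breaking. The product has a five-membered ring. Written with localised double bonds, the product has C1-N6 as a single bond, with N8-C1 and C4-N2 as double bonds. Open points: how long is C4-N6 at the saddle point, how far have the bonds of the chain moved there, and what happens to the charges on the two closing ends? Then: how high is the climb, and where does the step end?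

The optimised saddle point has a single imaginary frequency of 199i cm-1 and a C4-N6 distance of 2.50 Å at the transition state. The finished ring has a C4-N6 distance of 1.38 Å at the product end of the path. The bond orders are of Wiberg's kind, in the IAO basis and the charges are IAO charges, at B3LYP-D3(BJ)/def2-SVP. The new bond shows a C4-N6 bond order of 0.18 at the transition state, and C4-N6 stands at 11% of its change in bond order. Along the chain, the saddle point carries an N8-C1 bond order of 1.14, a C4-N2 bond order of 2.24 and a C1-N6 bond order of 1.69. The saddle point is early, and along the path the bonds change in one stage.

Now the charges on the closing ends. The calculation finds a charge of 0.06 e on C4 at the reactant end of the path and a charge of 0.12 e on C4 at the transition state. Its partner atom shows a charge of -0.38 e on N6 at the reactant end of the path and a charge of -0.36 e on N6 at the transition state.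

Now the energy. Unless the sentence names something else, read every energy as electronic energy at ωB97M-V/def2-TZVP on geometries from B3LYP-D3(BJ)/def2-SVP in the gas phase and every barrier as measured from the minimum at the reactant end of the path. The climb comes out as a 4.1 kcal/mol barrier at ωB97M-V/def2-TZVP//B3LYP-D3(BJ)/def2-SVP in the gas phase, in electronic energy, above the minimum at the reactant end of the path. The step ends with a -61.8 kcal/mol reaction energy at ωB97M-V/def2-TZVP//B3LYP-D3(BJ)/def2-SVP in the gas phase, in electronic energy, between the minima at the two ends of the path.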